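Which groups sit on or next to the reacting atoms in `C[C:5]1=[C:6](C=O)[C@@H:3]2[CH:9]=[CH:2][C@H:7]1[C:10](=O)[O:11]2>>O=[C:10]=[O:11].C[c:5]1[cH:7][cH:2][cH:9][cH:3][c:6]1C=O`? The step drawn here, read from left to right, is a retro-Diels-Alder loss of carbon dioxide from the bicyclic adduct of a 2-pyrone and an alkyne.

In `C[C:5]1=[C:6](C=O)[C@@H:3]2[CH:9]=[CH:2][C@H:7]1[C:10](=O)[O:11]2`, C3 and C7 are the bridgeheads, and each carries one hydrogen. An ester group spans them: its carbonyl carbon C10 is bonded to C7, and its ring oxygen O11 is bonded to C3. Next to C3 stands C6, which carries the formyl group. Next to C7 stands C5, which carries the methyl group. C5 and C6 share the double bond of one bridge, and C2 and C9, each with one hydrogen, share the double bond of the other.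

What stands on the right side? Two molecules: carbon dioxide, `O=[C:10]=[O:11]`, made up of C10, O11 and the carbonyl oxygen of the ester group, and the aldehyde `C[c:5]1[cH:7][cH:2][cH:9][cH:3][c:6]1C=O`, whose benzene ring is made up of C5, C7, C2, C9, C3 and C6.

Which bonds are gone, and which are new? C7-C10 breaks, and C3-O11 breaks. No new bond joins two atoms that were apart on the left. O11-C10 rises to a double bond. C7-C2, C9-C3, C7-C5 and C3-C6 gain double-bond character, and C2-C9 and C5-C6 lose double-bond character.

Reaction energies are differences between the separate, relaxed molecules of the two sides; the geometries come from B3LYP-D3(BJ)/def2-SVP and stay the same at both levels; all energies are electronic energies in the gas phase. At B3LYP-D3(BJ)/def2-SVP this step's reaction energy is -45.2 kcal/mol; at ωB97M-V/def2-TZVP it is -41.4 kcal/mol: a shift of +3.8 kcal/mol. Over 367 counted steps of this class, shifts run from +3.0 kcal/mol to +4.4 kcal/mol in eight cases of ten, with a median of +3.6 kcal/mol; this step, one of those counted, lies inside that span. Given a further step of the class, the class's rule gives its reaction energy at ωB97M-V/def2-TZVP as the one at B3LYP-D3(BJ)/def2-SVP plus 3.6 kcal/mol, allowing 0.8 kcal/mol, that span's farthest reach from its median; what the margin covers is the shift's spread among the counted steps, not the error of either level. For this step the rule yields -45.2 kcal/mol plus 3.6 kcal/mol, that is -41.6 kcal/mol; at ωB97M-V/def2-TZVP the calculation gives -41.4 kcal/mol; 0.2 kcal/mol apart, inside the margin.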